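Which bonds change in this step, and what stands at the reacting atoms?

Start from the drawing: `CCCc1ccc[c:8]([O:4][C:1](SC)=[S:5])c1>>CCCc1ccc[c:8]([S:5][C:1](SC)=[O:4])c1`. The step drawn here, read from left to right, is a 1,3 shift of an aryl group from oxygen to sulfur in O-aryl thiono compounds.

Take the groups at the reacting atoms in turn. C8 is a carbon of a benzene ring, and its two ring neighbours each carry a hydrogen. A propyl chain stands on the ring, meta to C8. In the reactant on the left, C8 carries O4, and O4 is joined to C1. C1 is the carbon of the thiono group: it holds O4, a double bond to S5, and a methylthio group through that group's sulfur. The reactant is a dithiocarbonate whose aryl group is bound through oxygen. The product on the right is a dithiocarbonate whose aryl group is bound through sulfur, and S5 now links the ring to C1. C8-S5 is the new bond on the product side, and C8-O4 breaks. Between C1 and its two partners from the shift, O4-C1 rises to a double bond and C1-S5 drops to a single bond.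

One set of geometries, optimised at B3LYP-D3(BJ)/def2-SVP, serves both levels; the comparison is of electronic energies in the gas phase; each reaction energy is taken between the reactant and the product, each at its lowest located minimum. This step's reaction energy is -13.2 kcal/mol at B3LYP-D3(BJ)/def2-SVP and -14.1 kcal/mol at ωB97M-V/def2-TZVP: a shift of -0.9 kcal/mol. Among the 253 steps counted for this class, the median shift is -1.4 kcal/mol and eight of ten fall between -1.9 kcal/mol and -1.0 kcal/mol; this step is among those counted and lies over that span. As to a further step of the class, take 1.4 kcal/mol off the value at B3LYP-D3(BJ)/def2-SVP, and the result estimates that step's reaction energy at ωB97M-V/def2-TZVP, usually to within 0.5 kcal/mol, that span's farthest reach from its median; it is the shift's spread that the margin measures: how near either level comes to the true value is another matter. Applied to this step, the rule turns -13.2 kcal/mol into -14.6 kcal/mol (less 1.4 kcal/mol); at ωB97M-V/def2-TZVP the calculation gives -14.1 kcal/mol, a gap of 0.5 kcal/mol, inside the margin; the rule aside, 0.9 kcal/mol separates the value at B3LYP-D3(BJ)/def2-SVP from the value at ωB97M-V/def2-TZVP; since the margin is the span's longer side, a step beyond the end nearer the median can still lie inside it.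

How often such an estimate holds was counted on some computed cases of the class; for further cases it may hold less often.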